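Which bonds have to be made and broken between the named atoms in `CC(=O)N[CH2:7][CH2:8][Se@@:9](C)=[O:2]>>CC(=O)N[CH:7]=[CH2:8].C[Se:9][OH:2]`?

The step drawn here, read from left to right, is a selenoxide syn elimination.

H7-O2 has to be made, and H7-C7 and C8-Se9 have to be broken: one bond forms and two break, all in the same step. The single reactant is an acetamide. Its acetyl group, a carbonyl carbon bearing a methyl group, sits on a nitrogen that also carries one hydrogen and a two-carbon chain. C7 is the chain carbon joined to that nitrogen; it bears two hydrogens, and H7 is one of them. C8 is the next carbon of the chain, a methylene carbon bonded to Se9. Se9 carries C8, a methyl group and O2, which is drawn doubly bonded to it, and the drawing specifies the configuration at this selenium. No formal charge is drawn on any atom. H7 on C7 and O2 on Se9 belong to one molecule, linked through C8, so no partner molecule stands on the left of the arrow.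

The step gives two molecules. C7-C8 rises to a double bond, and this carbon-carbon double bond is what is new in the amide product, where C8 is now a methylene end. What is new in the selenium product is the oxygen-hydrogen bond: O2 bears the former H7 and is singly bonded to Se9, which also holds the methyl group.

The geometries come from B3LYP-D3(BJ)/def2-SVP; the barriers, electronic energies in the gas phase, count from the reactant at its lowest located minimum.

Between B3LYP/def2-SVP and B3LYP-D3(BJ)/def2-SVP this step's barrier moves by +1.4 kcal/mol: from 20.6 kcal/mol to 22.0 kcal/mol.

Among the 62 steps of its class computed alike the median move is +0.7 kcal/mol; between +0.1 kcal/mol and +1.1 kcal/mol lie eight of ten: this step lies over the upper end of that span.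

What to allow for on a next step of this class computed alike: 0.6 kcal/mol around the barrier at B3LYP/def2-SVP with the class's median added, as in eight of ten or more of these steps.

On this step itself 20.6 kcal/mol with the median added gives 21.3 kcal/mol, 0.7 kcal/mol from the 22.0 kcal/mol at B3LYP-D3(BJ)/def2-SVP: outside that allowance; without the median added the miss is 1.4 kcal/mol; this step is itself among the 62 steps counted. With the geometries unchanged, a better level, ωB97M-V/def2-TZVP, gives this step a barrier of 30.0 kcal/mol.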